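`CN(C)C(=O)[C:5]1=[CH:1][CH2:6][S:4](=O)(=O)[CH2:2]1`

S4 carries two doubly bonded oxygens and stands between two methylene carbons, C6 and C2, in `CN(C)C(=O)[C:5]1=[CH:1][CH2:6][S:4](=O)(=O)[CH2:2]1>>CN(C)C(=O)[C:5]([CH:1]=[CH2:6])=[CH2:2].O=[S:4]=O`. C6 has C1 as its other neighbour, a ring carbon with one hydrogen. C2 has C5 as its other neighbour, and C5 carries the dimethylamide group through its carbonyl carbon.

The step drawn here, read from left to right, is a cheletropic loss of sulfur dioxide from a 3-sulfolene to a diene.

What is the reactant? It is a five-membered ring of one sulfur and four carbons. Its carbon-carbon double bond lies between C1 and C5.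

What stands on the product side? Two separate molecules: the open-chain diene `[CH2:6]=[CH:1][C:5](=[CH2:2])C(=O)N(C)C` and sulfur dioxide `O=[S:4]=O`. Sulfur dioxide holds S4 and both oxygens of the reactant's sulfone group. In the diene, C6 and C2 are the methylene ends, and C1 and C5 are the inner carbons.

Which bonds are gone? C6-S4 and C2-S4 break, the two links that held S4 in the ring.

Does any bond form between atoms that were apart? None does.

Which drawn orders change? C6-C1 rises to a double bond, C5-C2 rises to a double bond, and C1-C5 drops to a single bond.

One set of geometries, optimised at B3LYP-D3(BJ)/def2-SVP, serves both levels; the energies are electronic, in the gas phase; reaction energies are differences between the separate, relaxed molecules of the two sides.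

This step's reaction energy reads 2.9 kcal/mol at B3LYP/def2-SVP and 9.4 kcal/mol at B3LYP-D3(BJ)/def2-SVP: a shift of +6.5 kcal/mol.

In this class, with 493 steps counted, the shift has a median of +7.6 kcal/mol, eight of ten from +6.3 kcal/mol to +10.1 kcal/mol; this step is among those counted and lies inside that span.

Given a further step of the class, the class's rule gives that step's reaction energy at B3LYP-D3(BJ)/def2-SVP as the one at B3LYP/def2-SVP plus 7.6 kcal/mol, give or take 2.5 kcal/mol (how far that span reaches from its median); such a margin covers the move from one level to the other and says nothing of the error left at the second.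

On this step: 2.9 kcal/mol plus 7.6 kcal/mol gives 10.5 kcal/mol, where B3LYP-D3(BJ)/def2-SVP gives 9.4 kcal/mol, a gap of 1.1 kcal/mol, inside the margin. On the same geometries the more reliable ωB97M-V/def2-TZVP gives this step a reaction energy of +18.0 kcal/mol.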